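What becomes of the bonds around sulfur in this molecule, and what does it turn into?

Take the groups at the reacting atoms straight from the drawing: `C[S@+:2]([CH2-:3])[CH2:5]/[CH:1]=[CH:6]/C1CCCC1>>C[S:2][CH2:3][C@H:6](C1CCCC1)[CH:1]=[CH2:5]`. As drawn, from left to right, this step is a [2,3]-sigmatropic rearrangement of an allylic sulfonium or ammonium ylide. On the left stands one overall neutral molecule with two formal charges. S2 is the positive centre, drawn as a stereocentre, and it carries a methyl group, the methylene C3 with the negative charge, and the methylene C5. C5 links sulfur to C1, and C1 is joined by a double bond, drawn trans, to C6. Each of these two alkene carbons bears one hydrogen, and C6 also bears a cyclopentyl group. On the right stands a thioether with formal charges on none of its atoms: S2 carries the methyl group and C3, and C3 is bonded to C6. C6 is a stereocentre as drawn, its four partners being a hydrogen, the cyclopentyl group, C3 and C1. C1 and C5 form a vinyl group on C6, with C5 as its methylene end. New on the product side is C6-C3, which forms between the former negative carbon and the ring-bearing alkene carbon. Gone is C5-S2, which breaks as C5 leaves sulfur. C1-C5 rises to a double bond, and C6-C1 drops to a single bond.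

All energies are electronic energies in the gas phase; both levels are run on one set of geometries, from B3LYP-D3(BJ)/def2-SVP; a reaction energy is the difference between the reactant and the product, each at its lowest located minimum. This step's reaction energy reads -52.2 kcal/mol at B3LYP-D3(BJ)/def2-SVP and -45.7 kcal/mol at B3LYP-D3(BJ)/def2-TZVP: a shift of +6.5 kcal/mol. In this class, with 43 steps counted, the shift has a median of +5.6 kcal/mol, eight of ten from +1.6 kcal/mol to +6.2 kcal/mol; among those counted, this step lies over that span. Given a further step of the class, the estimate of the reaction energy at B3LYP-D3(BJ)/def2-TZVP is the value at B3LYP-D3(BJ)/def2-SVP plus 5.6 kcal/mol, allowing 4.0 kcal/mol (how far the span above reaches from its median); it is the shift's spread that the margin measures: how near either level comes to the true value is another matter. This step by the rule: -52.2 kcal/mol plus 5.6 kcal/mol comes to -46.6 kcal/mol; at B3LYP-D3(BJ)/def2-TZVP the calculation gives -45.7 kcal/mol, 0.9 kcal/mol away, inside the margin; a step beyond the span's end nearer the median can still lie inside the margin, which is the span's longer side.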